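`CC(=O)[C:6]#[N+:8][O-:4].OC[C:3]#[CH:1]`

The ring to hold in mind is the one the reacting atoms form at the saddle point: five atoms, running C6, N8, O4, C1, C3 and back to C6. Written out, the reaction is `CC(=O)[C:6]#[N+:8][O-:4].OC[C:3]#[CH:1]>>CC(=O)[c:6]1[n:8][o:4][cH:1][c:3]1CO`. As drawn, from left to right, this step is a 1,3-dipolar cycloaddition of a nitrile oxide to an alkyne.

Three of those ring atoms come from the nitrile oxide `CC(=O)[C:6]#[N+:8][O-:4]`, as a chain C6, N8, O4. C6 is triple-bonded to N8 and also bears an acetyl group, a carbonyl carbon with a methyl group on it. N8 carries the formal plus charge. O4 carries the formal minus charge and is bonded to N8 alone. The other two ring atoms come from the alkyne `OC[C:3]#[CH:1]`, an alcohol. C1 is the terminal alkyne carbon and bears one hydrogen. C3 is the inner alkyne carbon and bears a hydroxymethyl group, a methylene carrying a free hydroxyl. C3-C1 is the triple bond.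

Two bonds form, and each one joins the two molecules. C6-C3 is a new bond from the carbon end of the nitrile oxide to the substituted alkyne carbon. O4-C1 is a new bond from the oxygen end to the hydrogen-bearing alkyne carbon. No bond breaks. C6-N8 is a triple bond in the reactant and a double bond in a Kekulé drawing of the product, and the same goes for C3-C1.

The product `CC(=O)[c:6]1[n:8][o:4][cH:1][c:3]1CO` has a new ring, with nitrogen and oxygen as neighbours in it. C6 keeps the acetyl group, C3 keeps the hydroxymethyl group beside it, C1 keeps its hydrogen, and the formal charges on N8 and O4 are gone.

B3LYP-D3(BJ)/def2-SVP, gas phase, for energies, geometries and harmonic frequencies alike; in this class two molecules meet at the saddle point, and both barriers count from the separated molecules. Zero-point energy is what a molecule's vibrations keep at absolute zero; a barrier takes in its change from starting point to saddle point. The barrier goes from 3.3 kcal/mol in electronic energy to 4.6 kcal/mol with zero-point energy: by +1.3 kcal/mol. 118 reactions of the class are counted: their median correction is +0.6 kcal/mol, and four of five run from +0.3 kcal/mol to +1.0 kcal/mol. What to try on a further reaction of the class: add 0.6 kcal/mol, allow a margin of 0.4 kcal/mol; at least four cases in five stayed inside that. This reaction's own sum, 3.9 kcal/mol, misses the computed 4.6 kcal/mol by 0.7 kcal/mol: outside the margin.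

How often such an estimate holds was counted on some computed cases of the class; for further cases it may hold less often.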